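A: Start with the drawn reactant, `O=C(C[CH:9]=[CH2:1])[CH:5]=[N+:4]=[N-:8]`. A ketone carbonyl sits in the middle. On one side it carries C5, the carbon of the diazo group, which continues through N4 to the terminal N8. On the other side a methylene group links it to C9, and C9 is doubly bonded to the terminal methylene C1.

B: So both reacting groups hang on the same carbonyl carbon. What does the product ask for?

A: The product is `O=C1C[CH:9]2[N:8]=[N:4][CH:5]1[CH2:1]2`. C9-N8 forms and C5-C1 forms. As drawn, C9-C1 drops to a single bond, and C5-N4 drops to a single bond as well. N4 and N8 stay joined, now as an uncharged pair of doubly bonded nitrogens.

B: Then the reacting atoms are C5, N4, N8, C9 and C1, which close on themselves. And the product is bicyclic, with C5 and C9 as the bridgeheads and C1 as a bridge of one atom.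

A: Yes. The formal charges on N4 and N8 in the reactant are gone in the product.

B: Here are my questions. Where along the path does the transition state lie? How high is it? What do the two new bonds look like there, and again near the product end? Does the path show one stage or several?

A: Two conventions come in ahead of any number. For the energies, the level is B3LYP-D3(BJ)/def2-SVP in the gas phase and the energies are given in electronic energy, unless something else is named; a barrier is counted from the minimum at the reactant end of the path. For the bonds, the bond orders are of Wiberg's kind, in the IAO basis.

B: Agreed. Take the shape of the path to begin with.

A: In the calculation, the path has a single stage.

B: Now go to the top. The things to look at there are the two distances between atoms that are unbonded in the reactant, and the bond order each has picked up.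

A: Following the path from the reactant end, at 43% of the stretch of the path in which the bonds change the electronic energy at B3LYP-D3(BJ)/def2-SVP in the gas phase is 41.7 kcal/mol above the minimum at the reactant end of the path, with C9-N8 at 2.07 Å (bond order 0.44), C5-C1 at 2.26 Å (0.38).

B: Is that point the saddle point itself?

A: It is: the transition state comes at 43% of the stretch of the path in which the bonds change. Beyond that, judged by how far the bond changes have come, the transition state is central.

B: Then state the barrier as such, and say whether a second level was tried on the same geometry.

A: The climb to the saddle point is a barrier in electronic energy above the minimum at the reactant end of the path at B3LYP-D3(BJ)/def2-SVP in the gas phase that comes to 41.7 kcal/mol. The single-point energy on the same structures yields a barrier in electronic energy above the minimum at the reactant end of the path at ωB97M-V/def2-TZVP//B3LYP-D3(BJ)/def2-SVP in the gas phase that comes to 42.1 kcal/mol.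

B: Where does each new bond reach the midpoint of its change?

A: For the carbon-nitrogen bond, C9-N8 is half changed at 46% of the stretch of the path in which the bonds change. For the carbon-carbon bond, C5-C1 is half changed at 50% of that stretch.

B: I will leave those two statements as they stand. What remains is the product end. There the bicyclic skeleton is drawn as closed, and the same two bonds are the ones to inspect, along with the energy.

A: Close to the end of the stretch, at 98% of the stretch of the path in which the bonds change the electronic energy at B3LYP-D3(BJ)/def2-SVP in the gas phase is 0.8 kcal/mol above the minimum at the reactant end of the path, with C9-N8 at 1.63 Å (bond order 0.90), C5-C1 at 1.65 Å (0.93).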